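The reactant `[CH3:8][C@H:1]1[C@@H:5]([OH:3])[C@H]1O` is a three-membered carbon ring. C1 bears the methyl group whose carbon is C8, and one of the methyl hydrogens is H8. The neighbouring ring carbon C5 bears a hydroxyl group made of O3 and H3. The third ring carbon bears a second hydroxyl group and takes no part in the bond changes. With labels the reactant is `O[C@@H]1[C@H:5]([OH:3])[C@@H:1]1[CH3:8]`.

Which bonds must change can be read from the products, `[CH2:8]=[CH:1][C@H](O)[CH:5]=[O:3]` and `[H][H]`. H8-H3 forms. C8-H8 breaks, O3-H3 breaks, and the ring bond C1-C5 breaks. C8-C1 rises to a double bond and C5-O3 rises to a double bond. The reacting atoms H3, O3, C5, C1, C8 and H8 make up a ring of six atoms at the transition state.

What would one expect from the structures alone? The forecaster reasoned that pairing a hydroxyl hydrogen with a hydrogen of a plain methyl group should be intrinsically costly. It reasoned that the opening of the small ring and the product side would help, but that the help could not make the barrier low. On timing, the forecaster thought the hydroxyl hydrogen the more mobile atom and expected the two hydrogens to pair before the ring bond gives way. The ring bond, which is in fact weakened by ring strain, was mistaken for a robust bond, and so was expected to break mainly once the hydrogens have largely paired. The forecaster concluded that the path would run in two distinguishable stages through one transition state, and that this transition state would lie roughly midway.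

Two conventions are needed for the walk along the path. For the energies, the level is B3LYP-D3(BJ)/def2-SVP in the gas phase and the energies are given in electronic energy, unless something else is named; a barrier is counted from the minimum at the reactant end of the path. For the bonds, bond orders are Wiberg bond orders in the IAO basis.

Where do the four bonds that form or break stand on the way up? The thing to look at is the gap between the two hydrogens beside the ring bond: at 26% of the stretch of the path in which the bonds change the electronic energy at B3LYP-D3(BJ)/def2-SVP in the gas phase is 34.6 kcal/mol above the minimum at the reactant end of the path, with H8-H3 at 1.30 Å (bond order 0.10), C8-H8 at 1.25 Å (0.81), C1-C5 at 1.92 Å (0.72), O3-H3 at 1.04 Å (0.74).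

How high is the top? The climb comes out as a 51.8 kcal/mol barrier in electronic energy above the minimum at the reactant end of the path at B3LYP-D3(BJ)/def2-SVP in the gas phase. A second level on the same geometry gives a 59.3 kcal/mol barrier in electronic energy above the minimum at the reactant end of the path at ωB97M-V/def2-TZVP//B3LYP-D3(BJ)/def2-SVP in the gas phase. On the height, the blind forecast of 63.0 kcal/mol for the barrier in electronic energy above the minimum at the reactant end of the path at B3LYP-D3(BJ)/def2-SVP in the gas phase was 11.2 kcal/mol too high.

Where on the path does that top lie? The blind forecast that the transition state would be central holds: judged by how far the bond changes have come, the transition state is central.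

How do the methyl carbon and the hydroxyl oxygen let go of their hydrogens? In the calculation, along the path C8-H8 and O3-H3 change together.

And the pairing of the hydrogens against the ring bond? As for that sequence, the blind forecast that H8-H3 would change before C1-C5 along the path meets bond orders that point both ways: they lean against it on the way up, with C1-C5 ahead, and put H8-H3 slightly ahead near the product end, so neither bond leads by enough on every measure for a firm call.

What of the number of stages? Concerning the shape of the path: the forecast that the path would run in two stages does not hold: the path has a single stage.

What remains is the product end, where the dihydrogen molecule and the opened chain are to be looked at side by side: at 96% of the stretch of the path in which the bonds change the electronic energy at B3LYP-D3(BJ)/def2-SVP in the gas phase is 31.6 kcal/mol above the minimum at the reactant end of the path, with H8-H3 at 0.76 Å (bond order 0.94), C8-H8 at 2.20 Å (0.03), C1-C5 at 2.13 Å (0.11), O3-H3 at 1.93 Å (0.04).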